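In the labelled reaction `c1ccc(C/[CH:1]=[CH:4]/[CH2:2][O:3][CH:7]=[CH2:9])cc1>>c1ccc(C[C@H:1]([CH2:9][CH:7]=[O:3])[CH:4]=[CH2:2])cc1`, the bond to be made is C9-C1 and the bond to be broken is O3-C2. As drawn, from left to right, this step is a Claisen-type [3,3]-sigmatropic rearrangement of an allyl vinyl or allyl aryl ether, sulfide or amine. The reactant `[CH2:9]=[CH:7][O:3][CH2:2]/[CH:4]=[CH:1]/Cc1ccccc1` is an ether: O3 joins a vinyl group, made up of C7 and its methylene end C9, to a chain in which the methylene carbon C2 is bonded to C4. C4 and C1 share a carbon-carbon double bond, drawn trans, and C1 also bears a benzyl group, a methylene carbon attached to a phenyl ring. The product `[CH2:2]=[CH:4][C@@H:1]([CH2:9][CH:7]=[O:3])Cc1ccccc1` is an aldehyde, with C7 bearing O3 and one hydrogen. C7-O3 rises to a double bond and C9-C7 drops to a single bond. C2-C4 rises to a double bond and C4-C1 drops to a single bond, and C4 and C2 are then a vinyl group on C1. In the product, C9 is a methylene carbon between C1 and C7, and C1, bonded to C9, C4, the benzyl group and one hydrogen, is a stereocentre, drawn with one configuration. At the saddle point the reacting atoms form a ring of six atoms, in a chair shape. No structure was relaxed in a solvent model: each such model acts on the gas-phase geometries as they are; barriers are told in electronic energy, at B3LYP-D3(BJ)/def2-SVP; every barrier is taken from the reactant at its lowest located minimum. The barrier of this step is 27.8 kcal/mol in the gas phase, 27.0 kcal/mol in a conductor-like polarizable continuum model of toluene; the shift with the change of medium is -0.8 kcal/mol. With 2,229 steps of this class counted, a median shift of -0.6 kcal/mol is found, and a span of -1.1 kcal/mol to -0.1 kcal/mol for eight of ten; this step is one of the counted; it lies within that span. For a further step that belongs to this class, the barrier in the conductor-like model of toluene is estimated as the one in the gas phase less 0.6 kcal/mol, in most cases within 0.5 kcal/mol, the span's greatest distance from the median; the margin takes up the spread of the shift: how near a continuum model comes to a real solvent is another matter; more than half of the median shift is margin here (0.5 kcal/mol of 0.6 kcal/mol): the direction carries to a further step, the size much less so. On the present step 27.8 kcal/mol less 0.6 kcal/mol comes out at 27.2 kcal/mol; the calculation in the conductor-like model of toluene gives 27.0 kcal/mol, so that 0.2 kcal/mol lies between the two, inside the margin; the barrier in the gas phase, left as it is, lies 0.8 kcal/mol from the value computed in the conductor-like model of toluene.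

How often such an estimate holds was counted on some computed cases of the class; for further cases it may hold less often.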